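Let us start at the reactant end, where you have two separate molecules and every bond is still as drawn. One partner is `[O:3]=[C:2]=[CH2:9]`: C2 sits in the middle, doubly bonded to O3 on one side and to the methylene carbon C9 on the other. The second partner is `N[NH:5][N+:7]#[C-:8]`: N5 carries a hydrogen and an amino group, and it is bonded to N7, which bears the formal positive charge and is triply bonded to C8, the carbon with the formal negative charge. The product is `N[NH:5][C:2](=[O:3])[CH2:9][C:8]#[N:7]`.

What has to happen to get there? Read it off the drawings. C9-C8 forms, N5-C2 forms, and N5-N7 breaks. C9-C2 drops to a single bond. Count the reacting atoms C2, C9, C8, N7 and N5 and you see that they form a ring of five atoms at the transition state.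

That leaves you with three questions. Where on the path does the transition state lie? How high is it? And does the bond that breaks change along with the new carbon-carbon bond, or does one of them go before the other?

Two conventions before you look at any number. On the bonds, the bond orders are of Wiberg's kind, in the IAO basis. On the energies, energies are given in electronic energy at B3LYP-D3(BJ)/def2-SVP in the gas phase, unless something else is named, and a barrier is counted from the complex of the two partners.

Now step onto the path at the beginning of the stretch that interests us, and look at the two gaps that are to close and at the nitrogen-nitrogen bond. In the calculation, 1% into the stretch of the path in which the bonds change, the electronic energy at B3LYP-D3(BJ)/def2-SVP in the gas phase stands at 12.3 kcal/mol above the complex of the two partners; C9-C8 is 2.64 Å long (bond order 0.06), N5-C2 is 2.45 Å long (0.07), N5-N7 is 1.39 Å long (0.99).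

What do you watch next? Keep your eye on the same three bonds and move along until the energy reaches its top. Where is that? The calculation finds that the transition state lies at 36% of the stretch of the path in which the bonds change. At that point, 36% into the stretch of the path in which the bonds change, the electronic energy at B3LYP-D3(BJ)/def2-SVP in the gas phase stands at 24.4 kcal/mol above the complex of the two partners; C9-C8 is 2.04 Å long (bond order 0.48), N5-C2 is 1.98 Å long (0.38), N5-N7 is 1.42 Å long (0.96).

How high is the top, then? The path's own level has a barrier in electronic energy above the complex of the two partners at B3LYP-D3(BJ)/def2-SVP in the gas phase that comes to 24.4 kcal/mol. Single-point energies on the same geometries yield a barrier in electronic energy above the complex of the two partners at ωB97M-V/def2-TZVP//B3LYP-D3(BJ)/def2-SVP in the gas phase that comes to 26.8 kcal/mol.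

One question is still open, the one about the sequence. You have one bond between C9 and C8 that is made and one between N5 and N7 that is given up, and both belong to the same ring of reacting atoms. Which of the two moves ahead of the other? Followed from end to end, along the path C9-C8 changes before N5-N7.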